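Look with me at this step: `[N:4]([C@@H](c1cc([nH]o1)=O)CO)(Cc1c2c(c(ncn2)O)[nH]c1)CCC[CH2:2][Br:6]>>c12c(C[N+:4]3(CCC[CH2:2]3)[C@H](CO)c3o[nH]c(c3)=O)c[nH]c1c(ncn2)O.[Br-:6]`. The forecaster thought at once that a neutral molecule would become an ion pair here. As drawn, the step is a displacement of bromide by an amine of the same chain, which closes a ring.

What would that charge separation cost in the gas phase? The forecaster reasoned that nothing would ease the growing charges there. It expected this to make the barrier high and to push the transition state late.

What could pull the barrier down? The forecaster judged that a five-membered closure should cost little. It thought that bromide should leave easily from a weak carbon-bromine bond. A large, polarizable molecule should also help to carry the developing charges. The hydroxyl group or the acidic ring hydrogens might make a weak contact with the departing bromide.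

And what pulls the other way? The forecaster argued that the branched carbon and the heteroarylmethyl group on N4 would hinder the attack, and that the nearby ring would lower the basicity of N4.

Now you turn to the geometry. The forecaster reasoned that lateness would stretch the carbon-bromine bond strongly from its usual value. It expected the forming N4-C2 bond to be fairly advanced, but it expected that bond to stay clearly longer than in the product. The ring constraint should keep it from becoming much shorter.

So you have a forecast in hand. How high is the climb?

The origin of the energies and geometries is OrbMol v2 (a neural network potential). Barriers count from the starting minimum, as gas-phase electronic energy. The calculation lands at a barrier of 27.5 kcal/mol. The blind guess of 25.0 kcal/mol for the barrier ended up 2.5 kcal/mol too low. Next to it you can set a -1.5 kcal/mol reaction energy between the two end minima, where the products stay together as an ion pair. A single starting conformer lies behind the barrier.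

What do the two changing bonds look like? The bond orders are Wiberg values, by GFN2-xTB. The computed structure has an N4-C2 bond order of 0.37 in the transition state and a C2-Br6 bond order of 0.52.

Take the bond that breaks. Here you read a C2-Br6 distance of 1.95 Å at the start of the path and a C2-Br6 distance of 2.53 Å at the saddle. The forecast of 2.60 Å for C2-Br6 proved 0.07 Å too long.

And the bond that forms? The computed structures show N4-C2 at 1.52 Å at the path's end and an N4-C2 distance of 1.97 Å at the transition state. The guess of 2.05 Å for N4-C2 proved 0.08 Å too long. The potential imitates ωB97M-V with def2-TZVPD.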